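We start with what stays put: every bond survives the step, and start and end are drawn alike. On our board: `c12c(cccc1)c(C#CC[O:2][C@@H:3]1[O:8][C@H:6]([C@H:9]([CH2:5][CH2:4]1)[N:7](CC)CC)[CH3:1])c(s2)-c1ccccc1`. The moving part is the ring C9-C6-O8-C3-C4-C5, with a diethylamino group on C9, a methyl on C6 and a long oxygen arm on C3. The motion is a tetrahydropyran ring passing out of its chair. We track that ring through the step. Behind the geometries and energies stands OrbMol v2 (a neural network potential). In the chair, N7 on C9 is axial, C1 on C6 is equatorial and O2 on C3 is axial.

The forecaster began from a six-membered ring with one oxygen, whose familiar climb to a half-chair-like crest was trimmed a little by the shorter carbon-oxygen bonds around O8. The diethylamino group on C9 faced a single syn-axial hydrogen on C4, and it was thought to tilt outward and give back some strain on the way up. Its gauche contact with the methyl C1 pushed the other way, favouring flattening on the C3-C4-C5 side. Twisting about C3-O8 was taken to weaken the overlap steadying the axial O2, while the remote arm only rotated passively. The forecaster let these effects nearly cancel and settled on a barrier slightly below that of the parent ring.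

Now we look at the calculated path. The two minima are a chair and a twist-boat. The ring's puckering amplitude is 0.53 Å in the chair, 0.57 Å at the top of the barrier and 0.78 Å in the twist-boat. The potential was built to copy ωB97M-V with def2-TZVPD. We turn next to the energies. Gas-phase electronic energy is meant, counted from the starting form. On the way out, the ring crosses a barrier of 6.1 kcal/mol. The barrier comes from a single initial conformer. For the barrier the guess was 9.8 kcal/mol, 3.7 kcal/mol too high. The end minus the start is 0.8 kcal/mol, too little to call one the lower. Whether this chair is the lower of the two was not computed. That leaves this single path on our board. Other ways out of this chair, and the other chair, were not computed.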